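Both paths start from the same two molecules, and a chemist sees the same ingredients in each. One is the alkyne `CCOC(=O)C(C)(C)[C:7]#[CH:6]`. Its triple bond joins C7 and C6. C6 is the terminal carbon and has its own hydrogen; C7 has no hydrogen and is attached to a quaternary carbon that holds two methyl groups and the ethyl ester. The other molecule is `C[S:9][OH:3]`, where S9 carries a methyl group and O3, and O3 carries H3.

Each path does the same kind of job in the same step. The O3-H3 bond breaks, H3 goes to one alkyne carbon, S9 goes to the other, and O3 stays on sulfur. The triple bond between C6 and C7 ends up as a double bond, the sulfur atom ends up as a sulfoxide on that double bond, and the O3-S9 bond goes from single to double.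

The fork is simply which carbon receives which atom. One way is drawn as `CCOC(=O)C(C)(C)[C:7]#[CH:6].C[S:9][OH:3]>>CCOC(=O)C(C)(C)[C:7](=[CH2:6])[S@:9](C)=[O:3]`. Here C7-S9 forms and C6-H3 forms. C6 becomes a methylene end with two hydrogens, and C7 carries both the sulfur group and the quaternary carbon. The other way is drawn as `CCOC(=O)C(C)(C)[C:7]#[CH:6].C[S:9][OH:3]>>CCOC(=O)C(C)(C)/[CH:7]=[CH:6]/[S@:9](C)=[O:3]`. Here C6-S9 forms and C7-H3 forms, and each carbon of the new double bond carries one hydrogen.

If I wanted one of these two sulfoxides, three questions come to mind. What do the two transition states look like? How high is each barrier from the shared starting molecules? And what tells the two transition states apart?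

Start with the path that sends sulfur to C7. Its optimised transition state has C6-H3 at 1.46 Å and C7-S9 at 2.39 Å and O3-H3 at 1.15 Å at the transition state of the sulfur at more substituted carbon path. The path that sends sulfur to C6 has C7-H3 at 1.44 Å and C6-S9 at 2.35 Å and O3-H3 at 1.16 Å at the transition state of the sulfur at less substituted carbon path. Those are the three changing bonds in each structure, read side by side.

Now for the heights. The level is ωB97M-V/def2-TZVP//B3LYP-D3(BJ)/def2-SVP in the gas phase, the energies are given in electronic energy and a barrier is counted from the separated molecules, unless something else is named. Setting the two paths next to each other, from the sulfur at more substituted carbon path to the sulfur at less substituted carbon path the barrier in electronic energy above the separated molecules at ωB97M-V/def2-TZVP//B3LYP-D3(BJ)/def2-SVP in the gas phase goes up by 3.5 kcal/mol, from 10.5 kcal/mol to 14.0 kcal/mol. In the calculation, the sulfur at more substituted carbon path is favoured over the sulfur at less substituted carbon path, of the paths computed.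

What tells the two transition states apart? For that I need charges and a measure of progress along each path. The bond orders are of Wiberg's kind, in the IAO basis and the charges are IAO charges, at B3LYP-D3(BJ)/def2-SVP.

How far along the path does each transition state sit? The transition state of the sulfur at more substituted carbon path is early, while the transition state of the sulfur at less substituted carbon path is central.

And how is the hydrogen transfer doing on each path? At the transition state of the sulfur at more substituted carbon path, O3-H3 and C6-H3 are about equally far along, and O3-H3 and C7-H3 are about equally far along at the transition state of the sulfur at less substituted carbon path.

Several features of the sulfur molecule can be checked at once. The two paths are about the same in the O3-H3 distance, the charge on S9, the charge on O3 and the charge on H3, all at the transition state.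

That leaves the two alkyne carbons, the atoms where the fork lies. With sulfur going to C7, the computed structure has -0.36 e on C6 at the transition state of the sulfur at more substituted carbon path and -0.03 e on C7. With sulfur going to C6, the computed structure has -0.17 e on C7 at the transition state of the sulfur at less substituted carbon path and -0.22 e on C6.

Next, the two sulfoxides themselves. Comparing the two products with the starting molecules, the reaction energy in electronic energy between the separate, relaxed molecules of the two sides at ωB97M-V/def2-TZVP//B3LYP-D3(BJ)/def2-SVP in the gas phase on the sulfur at more substituted carbon path, -32.1 kcal/mol, and that on the sulfur at less substituted carbon path, -31.9 kcal/mol, are about the same.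

One more pair of numbers belongs beside the barriers already given, for the reader to weigh: the barrier in electronic energy above the separated molecules at B3LYP-D3(BJ)/def2-SVP in the gas phase on the sulfur at more substituted carbon path, 3.9 kcal/mol, is lower than that on the sulfur at less substituted carbon path, 7.3 kcal/mol.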